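Question: in `COc1cccc([C:1](=[O:6])[CH:8]=[C:3]=[O:7])c1.C[C:4]#[CH:10]>>COc1cccc(-[c:1]2[o:6][cH:10][c:4](C)[c:3](=[O:7])[cH:8]2)c1`, which bonds are made and which are broken, and what barrier does the calculation give for this step? The step drawn here, read from left to right, is a [4+2] cycloaddition of an alpha-oxoketene with an alkyne to a 4H-pyran-4-one.

The bonds to be made are O6-C10 and C3-C4. No bond is broken outright, and the remaining changes are changes of bond order. In the alpha-oxoketene `COc1cccc([C:1](=[O:6])[CH:8]=[C:3]=[O:7])c1`, C1 is a ketone carbon: it carries the aryl ring, is double-bonded to O6 and is joined by a single bond to C8. C8 bears one hydrogen and is double-bonded to C3. C3 is the central carbon of the ketene unit, with double bonds to C8 and to O7 and no hydrogen or other substituent. The aryl ring carries a methoxy group meta to C1. The alkyne `[CH:10]#[C:4]C` is propyne: its triple bond joins C4, which bears the methyl group, to C10, which bears a hydrogen.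

The oxygen O6 bonds to the hydrogen-bearing alkyne carbon C10, and the ketene carbon C3 bonds to the methyl-bearing alkyne carbon C4. With the product written in localised bonds, O6-C1 drops to a single bond, C1-C8 rises to a double bond, C8-C3 drops to a single bond, and C10-C4 goes from triple to double. The new six-membered ring runs O6, C1, C8, C3, C4, C10. On this ring, C1 bears the aryl group, C8 and C10 each bear a hydrogen, C4 bears the methyl group, and C3 bears O7 as the carbonyl oxygen.

Counted from the separated molecules: electronic energies, gas phase, geometries from B3LYP-D3(BJ)/def2-SVP throughout. From M06-2X/def2-TZVP to ωB97M-V/def2-TZVP this step's barrier goes from 26.7 kcal/mol to 25.8 kcal/mol: by -0.9 kcal/mol. The 47 steps of its class computed alike show -0.8 kcal/mol in the median for that change, eight of ten between -1.6 kcal/mol and -0.2 kcal/mol: this step lies inside that span. Add the class's median to a barrier at M06-2X/def2-TZVP: in eight of ten or more of these steps the sum lay within 0.8 kcal/mol of the barrier at ωB97M-V/def2-TZVP; on a next step of the class allow for as much. Held against this step: the sum, 25.9 kcal/mol, lies 0.1 kcal/mol from the barrier at ωB97M-V/def2-TZVP, 25.8 kcal/mol: inside the allowance.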